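At one end of `[CH:1]#[N+:2][S-:8]` stands C1, bearing one hydrogen and triply bonded to N2, which carries the positive charge; at the other end stands S8, with the negative charge. In `CS(=O)(=O)[C:6]#[N:9]` a methylsulfonyl group sits on C6, which is triply bonded to N9. The product side is `CS(=O)(=O)[c:6]1[s:8][n:2][cH:1][n:9]1`.

The step drawn here, read from left to right, is a 1,3-dipolar cycloaddition of a nitrile sulfide to a nitrile.

What is the product? It is a neutral five-membered ring of two carbons, two nitrogens and one sulfur, with the methylsulfonyl group on one carbon and a hydrogen on the other.

Which bonds are new? C1-N9 forms, joining the carbon with the hydrogen to the nitrile nitrogen, and S8-C6 forms, joining the sulfur to the carbon with the methylsulfonyl group.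

Which bonds are gone? No link between two atoms is lost. C1-N2 drops from a triple to a double bond in the alternating drawing of the ring, and N9-C6 likewise.

The comparison is of electronic energies in the gas phase; the two levels differ in how the energy is computed, not in the structures: the geometries are those of B3LYP-D3(BJ)/def2-SVP; a reaction energy is the difference between the separate, relaxed molecules of the two sides.

This step's reaction energy reads -64.3 kcal/mol at M06-2X/def2-TZVP and -68.2 kcal/mol at ωB97M-V/def2-TZVP: a shift of -3.9 kcal/mol.

Over 61 counted steps of this class, the same change of level shifts the reaction energy by -5.0 kcal/mol in the median, by -5.6 kcal/mol to -4.2 kcal/mol in eight of ten; this step, one of those counted, lies over that span.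

As to a further step of the class, take 5.0 kcal/mol off its reaction energy at M06-2X/def2-TZVP to estimate the one at ωB97M-V/def2-TZVP, usually to within 0.8 kcal/mol, that span's farthest reach from its median; the margin tells how well the one level can stand in for the other in this class, not how accurate either is.

On this step: -64.3 kcal/mol less 5.0 kcal/mol gives -69.3 kcal/mol, where ωB97M-V/def2-TZVP gives -68.2 kcal/mol, a gap of 1.1 kcal/mol, outside the margin.

How often such an estimate holds was counted on some computed cases of the class; for further cases it may hold less often.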